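I begin with what the forecaster could see. It had the two reactants, `C=[CH:5][O:1]O` and `C/[CH:6]=[CH:9]\N`, and the one product, `C=[CH:5][CH:9](N)[CH:6](C)[O:1]O`. It had the list of bonds that change. It knew the method and the medium. It saw no energy, no length and no bond order.

I read the structures myself. In the reactants C5 is bonded to O1, and O1 carries the rest of the hydroperoxy group. C6 and C9 share a double bond. C6 bears a methyl group. C9 bears the amino group. In the product C5 is bonded to C9, and O1 is bonded to C6. So C9-C5 forms. C6-O1 forms. C5-O1 breaks. C9-C6 drops to a single bond. The four atoms C5, O1, C6 and C9 make a ring of four at the saddle point. The terminal double bond next to C5 is drawn the same on both sides.

Now the forecaster's reasoning. The forecaster pictured a four-centre exchange in one act. The forecaster argued that such an exchange should be costly, with poor overlap in the small ring. It reasoned that an oxygen on a vinylic carbon would be an unwilling leaving group. The forecaster thought that the nitrogen lone pair would push and the peroxide oxygen would pull. It reasoned that this polarisation should take something off the barrier. Even so, a high barrier was expected. On the lengths, the forecaster reasoned that the oxygen could only change carbons after much reorganisation. The breaking bond to O1 was therefore expected to be stretched well beyond a normal single bond. The forming bond to O1 was expected to be somewhat longer still. The forecaster held that making and breaking would be roughly balanced. It judged that the heat released would be moderate, and it concluded that the transition state would be central.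

Geometry comes next. The calculation gives C9-C5 at 1.76 Å and C6-O1 at 1.89 Å and C5-O1 at 1.60 Å at the transition state. I set the two bonds to oxygen side by side: C5-O1 at the transition state, 1.60 Å, is shorter than C6-O1, 1.89 Å.

I want bond orders, and I fix the terms: bond orders are Wiberg bond orders in the IAO basis and charges are IAO charges, at B3LYP-D3(BJ)/def2-SVP on the data set's geometries. The calculation gives a bond order of 0.67 for C9-C5 at the transition state and a bond order of 0.67 for C5-O1. For the second new bond, the bond order of C6-O1 at the transition state, 0.42, is smaller than that of C9-C5, 0.67. The former double bond shows a bond order of 1.17 for C9-C6 at the transition state. On how far each has come: C9-C5 has made 66% of its change in bond order, and C6-O1 has made 44% of its change in bond order. For the breaking bond, C5-O1 has made 37% of its change in bond order. I note the mean as well: on average the three forming and breaking bonds stand at 49% of their change in bond order.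

Was the ring polar? The calculation puts a charge of -0.22 e on O1 and a charge of 0.05 e on C5. On the other two ring atoms it finds a charge of 0.04 e on C6 and a charge of -0.04 e on C9.

Now I need energies, and I commit to a convention: the level is B3LYP-D3/TZVP in the gas phase and the energies are given in electronic energy, unless something else is named; a barrier is counted from the separate reactants, each as the data set optimised it on its own. The energies are the RGD1 data set's own, at B3LYP-D3/TZVP; the set assigned the saddle point to this reaction with a trained classifier and reports no path followed from it at a DFT level; bond orders and charges are ours, at B3LYP-D3(BJ)/def2-SVP on the data set's geometries. The calculation gives a 57.1 kcal/mol barrier in electronic energy at B3LYP-D3/TZVP in the gas phase (above the separate reactants, each as the data set optimised it on its own). For the balance of the two sides it gives a reaction energy of -14.7 kcal/mol in electronic energy at B3LYP-D3/TZVP in the gas phase (between the molecules of the two sides, each as the data set optimised it on its own). For the way back it gives a 71.8 kcal/mol reverse barrier in electronic energy at B3LYP-D3/TZVP in the gas phase (above the product as the data set optimised it on its own).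

I go through the verdicts one at a time. On the height: the blind forecast of 42.0 kcal/mol for the barrier in electronic energy at B3LYP-D3/TZVP in the gas phase (above the separate reactants, each as the data set optimised it on its own) came out 15.1 kcal/mol too low. On the forming bond to oxygen: the blind forecast of 2.05 Å for C6-O1 at the transition state came out 0.16 Å too long. On the breaking bond to oxygen: the forecast of 1.95 Å for C5-O1 came out 0.35 Å too long. On where the saddle point stands: the blind forecast that the transition state would be central holds: this is a central transition state.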